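Start with what sits at the reacting atoms of this reaction, drawn here with its labels: `[CH:4]#[N+:3][NH-:8].c1ccc([C:5]#[CH:9])nc1>>c1ccc(-[c:5]2[cH:4][n:3][nH:8][cH:9]2)nc1`. The alkyne carbon C5 carries a pyridine ring, attached through the ring carbon next to the ring nitrogen, and the other alkyne carbon, C9, carries a hydrogen. The step drawn here, read from left to right, is a 1,3-dipolar cycloaddition of a nitrile imine to an alkyne. What do you see in the other molecule? The nitrile imine `[CH:4]#[N+:3][NH-:8]` is a chain of three atoms, running C4, N3, N8. C4 bears a hydrogen, N8 bears a hydrogen, and N3 in the middle bears nothing beyond its two neighbours. You can read a formal positive charge on N3 and a formal negative charge on N8, and C4 is joined to N3 by a triple bond. The pyridine ring of `[CH:9]#[C:5]c1ccccn1` is therefore the one group other than hydrogen on any of the reacting atoms, and it stands on C5.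

Which bonds must form? Two bonds form. C4-C5 joins the carbon end of the nitrile imine to the alkyne carbon with the pyridine ring, and N8-C9 joins the nitrogen end to the alkyne carbon with the hydrogen. And the triple bonds? C4-N3 and C5-C9 are drawn triple on the left and as bonds of the new ring on the right. At the saddle point the reacting atoms form a ring of five atoms.

The product `c1ccc(-[c:5]2[cH:4][n:3][nH:8][cH:9]2)nc1` holds a new five-membered ring with N3 and N8 as neighbours and with the formal charges gone. In it C4, C9 and N8 each bear a hydrogen, and C5 bears the pyridine ring.

Both barriers are electronic energies in the gas phase, counted from the separated molecules, on geometries from B3LYP-D3(BJ)/def2-SVP. At M06-2X/def2-TZVP this step's barrier is 7.9 kcal/mol, at ωB97M-V/def2-TZVP 6.9 kcal/mol: a move by -1.0 kcal/mol. Of its class 103 steps are computed alike: for them that move has a median of -1.5 kcal/mol, and eight of ten lie between -2.1 kcal/mol and -1.1 kcal/mol: this step lies over the upper end of that span. In eight of ten or more of these steps the class's median, added to the barrier at M06-2X/def2-TZVP, gave the barrier at ωB97M-V/def2-TZVP to within 0.6 kcal/mol: on a next step of the class computed alike allow for that much. For this step too the sum came within the allowance: 6.4 kcal/mol, 0.5 kcal/mol from its barrier at ωB97M-V/def2-TZVP; that allowance is the span's longer side: a step can lie beyond the nearer end of the span and within the allowance; without the median added the miss is 1.0 kcal/mol; this step is one of the 103 steps counted.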